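Question: which bonds change in the step `COc1ccc([C:7]#[N+:6][S-:3])cc1.C[C:8]1=[CH:2]C1>>COc1ccc([C:7]2=[N:6][S:3][C@@:8]3(C)C[C@@H:2]23)cc1`, and how high is its barrier?

C7 carries a benzene ring, and that ring bears a methoxy group para to C7. C7 is also joined by a triple bond to N6, which bears a formal positive charge, and N6 is joined to S3, which bears a formal negative charge and has no other substituent. This makes the nitrile sulfide `COc1ccc([C:7]#[N+:6][S-:3])cc1` a chain of three atoms, with C7 and S3 as its two ends. The partner `C[C:8]1=[CH:2]C1` is a three-membered ring of carbon atoms. Its double bond joins C8, which carries a methyl group, to C2, which carries one hydrogen. The third ring atom is a methylene group bonded to both.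

The two ends of the chain can meet the two ends of the double bond in two ways: S3 on C8 and C7 on C2, or S3 on C2 and C7 on C8. The drawn product carries S3 on the methyl-bearing C8 and C7 on C2. So C7-C2 forms and S3-C8 forms in the same step, and the reaction is a cycloaddition across the ring double bond. C2-C8 drops to a single bond. The product `COc1ccc([C:7]2=[N:6][S:3][C@@:8]3(C)C[C@@H:2]23)cc1` holds a five-membered ring of three carbons, one nitrogen and one sulfur, fused to a three-membered ring. Its formal charges are gone, and N6 now stands between a double bond and a single bond. C8 and C2 are both stereocentres as drawn, and the methylene group remains bonded to each of them.

Energies are electronic, at B3LYP-D3(BJ)/def2-SVP; the barrier is counted from the complex of the two partners; each number in a solvent rests on single points at the gas-phase geometries and is set against the gas phase; 0.5 kcal/mol or less counts as about the same. In the calculation the cycloaddition has a barrier of 9.1 kcal/mol in the gas phase. The conductor-like model raises the barrier by 1.4 kcal/mol in acetonitrile and raises it by 0.7 kcal/mol in toluene. SMD raises the barrier by 1.7 kcal/mol in acetonitrile and raises it by 1.2 kcal/mol in toluene. The conductor-like model and SMD lie within 0.5 kcal/mol of each other in the barrier, for each solvent. The charges are IAO charges. The labelled atoms are C7, N6 and S3 of the nitrile sulfide chain and C8 and C2 of the ring double bond; at them C7-C2 and S3-C8 form, C2-C8 drops to a single bond, and C7-N6, drawn triple in the reactant, is drawn double in the product. At the transition state the labelled atoms bear about as much charge, signs aside, as at the reactant end of the path. Of every 100 steps computed alike whose labelled atoms bear about as much charge, signs aside, at the transition state, acetonitrile in the conductor-like model lowers the barrier in 46, leaves it about the same in 36 and raises it in 18: this step is one of the 18 with the higher barrier; in SMD acetonitrile raises this step's barrier.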